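Let us start with what the forecaster could see, and what not. It had the two drawn molecules, the list of bonds that change, and the question. It had no number from any calculation. You are in the same position for the next few minutes, so look at the structures with me.

The whole step is `[H]/[N:9]=[NH+:5]\[CH-:6]C.N[CH:4]=O>>C[CH:6]([C:4](N)=O)[NH:5][NH2:9]`. To fix the names, partner A is `[H]/[N:9]=[NH+:5]\[CH-:6]C`, which bears N5, C6 and N9, and partner B is `N[CH:4]=O`, which bears H4 and C4. In partner A the carbon C6 is drawn with a formal negative charge, its neighbour N5 with a formal positive charge, and N9 sits at the end of the chain. In partner B the carbon C4 holds the formyl hydrogen H4, an amino group and the carbonyl oxygen. What has to happen? C6-C4 forms. N9-H4 forms. C4-H4 breaks. The reacting atoms C6, C4, H4, N9 and N5 make a ring of five atoms at the transition state, and the product is `CC(NN)C(N)=O`.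

How did the forecast run from there? The forecaster reasoned that the negatively charged C6 would attack C4 while H4 would pass to N9. It expected the removal of the formal charges and the two new bonds to push the reaction forward. Against this, the forecaster argued that the formyl hydrogen would be held firmly and would cost energy to remove. The forecaster thought that the amino group would make C4 a poorer target for attack, so that the carbon-carbon bond would cost still more. It also expected the complex of the two partners to lie low, so that the climb would be counted from a low starting point. For the geometry, the forecaster pictured the new carbon-carbon contact as still stretched beyond a normal bond, as would be usual for attack on a carbonyl carbon. It expected the hydrogen to sit roughly midway between its old carbon and its new nitrogen. The forecaster judged that bond making and bond breaking would both be about midway, so the transition state should be central.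

Now to the calculation, geometry first. At the saddle point the calculation gives 2.18 Å for C6-C4 and 1.40 Å for N9-H4 and 1.35 Å for C4-H4 at the transition state. What moves along the reaction coordinate there? The calculation finds a single imaginary frequency of 1286i cm-1, and of the stretching of the three forming and breaking bonds in the imaginary mode, N9-H4 makes up 51%. For the other bond to hydrogen, of the stretching of the three forming and breaking bonds in the imaginary mode, C4-H4 makes up 48%.

How far have the bonds come? One convention before you read on: the bond orders are of Wiberg's kind, in the IAO basis and the charges are IAO charges, at B3LYP-D3(BJ)/def2-SVP. In those terms, on average the three forming and breaking bonds stand at 41% of their change in bond order at the transition state. For the two bonds to hydrogen, along the path N9-H4 and C4-H4 change together, and the path has a single stage.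

Now the heights. Another convention: energies are given in electronic energy at ωB97M-V/def2-TZVP//B3LYP-D3(BJ)/def2-SVP in the gas phase, unless something else is named, and a barrier is counted from the complex of the two partners. The calculation gives a 38.8 kcal/mol barrier in electronic energy above the complex of the two partners at ωB97M-V/def2-TZVP//B3LYP-D3(BJ)/def2-SVP in the gas phase. Beyond the saddle point the calculation gives a reaction energy of -28.7 kcal/mol in electronic energy between the minima at the two ends of the path at ωB97M-V/def2-TZVP//B3LYP-D3(BJ)/def2-SVP in the gas phase.

That leaves the verdicts, item by item. On the height of the climb, the blind forecast of 31.0 kcal/mol for the barrier in electronic energy above the complex of the two partners at ωB97M-V/def2-TZVP//B3LYP-D3(BJ)/def2-SVP in the gas phase came out 7.8 kcal/mol too low. On the carbon-carbon contact, the blind forecast of 2.15 Å for C6-C4 at the transition state came out 0.03 Å too short, which counts as a hit. On the hydrogen's new bond, the forecast of 1.40 Å for N9-H4 came out exactly right, which counts as a hit. And on the look of the saddle point, the blind forecast that the transition state would be central holds: this is a central transition state.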